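`CC(=O)[C:9]([C:2](C)=[O:7])=[C:4]=[O:10].C[CH:5]=[O:8]>>CC(=O)[C:9]1=[C:2](C)[O:7][C@@H:5](C)[O:8][C:4]1=[O:10]`

`C[C:2](=[O:7])[C:9](c1ccco1)=[C:4]=[O:10].C[CH:5]=[O:8]>>C[C:2]1=[C:9](c2ccco2)[C:4](=[O:10])[O:8][C@H:5](C)[O:7]1`

Each of the two reactions drawn here, read from left to right, is a [4+2] cycloaddition of an alpha-oxoketene with a carbonyl compound to a 1,3-dioxin-4-one.

One group is changed between the two structures: the acetyl member carries a second acetyl group on C9, and the 2-furyl member carries a 2-furyl ring on that same atom, a furan joined through the carbon beside its ring oxygen. Everything else in the two starting molecules is shared. C9 also bears the ketene unit, in which C4 is double-bonded to C9 and to O10, and the acetyl group that reacts, with its carbonyl carbon C2 and its oxygen O7. The partner in each reaction is acetaldehyde, with carbonyl carbon C5 and oxygen O8.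

Two bonds form: O7-C5 and C4-O8. O7-C2, C5-O8 and C9-C4 each drop to a single bond, and C2-C9 rises to a double bond. The changed group stands on C9, which takes part in neither new bond; C9 sits next to C4, which gains O8.

Each product is a six-membered ring with two oxygens in it. The acetyl member's product keeps the acetyl group on C9, and the 2-furyl member's keeps the furan ring there. C2 keeps its methyl group, C4 keeps O10 as a carbonyl, and C5 keeps its methyl group and now lies between O7 and O8.

Either member's barrier starts from the separated molecules; which barrier is the lower is said only for gaps over 1.0 kcal/mol; electronic energy and the gas phase apply to every barrier here; both levels use one set of geometries, optimised at B3LYP-D3(BJ)/def2-SVP.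

The acetyl member's barrier stands at 7.1 kcal/mol and the 2-furyl member's at 6.7 kcal/mol at M06-2X/def2-TZVP: 0.4 kcal/mol apart, and so too close to call.

For the acetyl member the barrier at ωB97M-V/def2-TZVP is 6.2 kcal/mol, for the 2-furyl member it is 4.4 kcal/mol; the 2-furyl member's is the lower by 1.8 kcal/mol.

Set against M06-2X/def2-TZVP, ωB97M-V/def2-TZVP moves the acetyl member's barrier by -0.9 kcal/mol and the 2-furyl member's by -2.3 kcal/mol; the 2-furyl member's barrier less the acetyl member's makes a gap of -0.4 kcal/mol before the change and of -1.8 kcal/mol after, a move of 1.4 kcal/mol.

Taking the counted pairs of the class together, 628 pairs of 377 reactions, the same change of level moves a barrier by 1.3 kcal/mol in the median and a pair's gap by 0.3 kcal/mol, sizes without sign; eight of ten gaps move by 0.6 kcal/mol or less; where the gap is called at M06-2X/def2-TZVP, in 302 pairs, the order holds at ωB97M-V/def2-TZVP in 245, turns in none and is too close to call in 57; the count takes in this pair too.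

Should a further pair of this class come up, the estimate of the gap at ωB97M-V/def2-TZVP is the gap at M06-2X/def2-TZVP, to within 0.6 kcal/mol in eight cases of ten; against a gap's 0.3 kcal/mol, a barrier's own median move is 1.3 kcal/mol: twice as much or more; these numbers are on the change of level alone, not on how true either level is.

This pair's gap moves by 1.4 kcal/mol, beyond the allowance of 0.6 kcal/mol; the order of the two is too close to call at M06-2X/def2-TZVP and called at ωB97M-V/def2-TZVP, with the 2-furyl member the lower.

How often such an estimate holds was counted on some computed cases of the class; for further cases it may hold less often.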